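Begin with the bonds of this step, which joins an aryl iodide to a copper complex: `Cn1c(=O)c2c(nc(SCc3ccc[c:3]([I:2])c3)n2C)n(C)c1=O.[Cu:4]<-1([N:1]2C(=O)CCC2)<-[n]2c(cc(cc2)C(C)(C)C)-c2cc(C(C)(C)C)cc[n]12>>[Cu:4]<-1([N:1]2CCCC2=O)([c:3]2cc(CSc3n(c4c(=O)n(c(n(C)c4n3)=O)C)C)ccc2)([I:2])<-[n]2c(cc(cc2)C(C)(C)C)-c2cc(cc[n]21)C(C)(C)C`. As the drawing has it, Cu4-C3 and Cu4-I2 form while C3-I2 breaks. In kind, the step is an oxidative addition of an aryl halide to a neutral copper complex. Now read the drawing with me, atom by atom. What sits on the metal? The ligands on Cu4 at the start include di-tert-butylbipyridine and a deprotonated pyrrolidinone. You find N1 in the lactam ring, bonded to Cu4 and to the carbonyl carbon, while the pair of joined pyridine rings holds Cu4 through their nitrogens, each ring carrying a tert-butyl group. The neural network potential OrbMol v2 produced both energies and geometries. Turn then to the other partner. C3 is a carbon of a benzene ring and carries I2; a methylene on that same ring leads through sulfur to a fused ring system with methyl groups on its nitrogens and carbonyl groups on its carbons. Apart from C3-I2, those bonds stay as drawn from start to end.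

Now take the questions the drawing leaves open. Where is the aryl iodide when the step begins? At the start the two drawn molecules lie together as one complex. The aryl halide is not yet bound to Cu4 at the start, and its approach is part of the climb. Which spin state do you assign? The complex was taken as a singlet throughout.

How do the atoms move? Follow the breaking bond first. C3-I2 is 2.09 Å at the outset, 2.44 Å at the top and 3.10 Å at the finish. What about the new contacts on the metal? At the top Cu4-C3 is 2.04 Å, at the finish 1.90 Å. Cu4-I2 is 2.50 Å at the top and 2.48 Å at the finish. And the angles at Cu4? At the top the angle C3-Cu4-I2 is 64°, at the finish 89°. At the top the angle N1-Cu4-C3 is 95°, at the finish 82°. And the bond from Cu4 to the lactam nitrogen? Cu4-N1 passes from 1.98 Å at the top to 1.90 Å at the finish. At the finish, then, you read Cu4 bonded to N1, C3, I2 and the pair of pyridine nitrogens.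

Here is a note on the energies before you read them. OrbMol v2 imitates ωB97M-V/def2-TZVPD, and a small network taught at this level on like steps corrected the electronic energies. Zero-point energy is left out of the electronic energies. The scale is gas-phase electronic energy, from the first minimum, unless noted. The climb costs a barrier of 20.6 kcal/mol in electronic energy. The barrier is counted from one arrangement and conformer of the partners, and a lower one may exist. And where does it end? The end lies 16.9 kcal/mol above the start in electronic energy. The finish sits behind an activation barrier of 3.7 kcal/mol in electronic energy for the way back. What of the free energy? Thermal terms come from the uncorrected potential. With those terms you reach an activation barrier of 20.9 kcal/mol in free energy (298 K, one atmosphere, Grimme's treatment of low modes). The free energy of the step at 298 K comes to 16.2 kcal/mol. What lies outside this walk? The earlier and later steps of the cycle were not calculated.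

Copper holds one nitrogen of the chelating ligand only loosely at the end of this step.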